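The frontier orbitals are the place to start on the step drawn as `F[C:4]Cl.Fc1ccc([SiH3:9])cc1>>Fc1ccc([SiH2:9][C@H:4](F)Cl)cc1`. Partner A is `F[C:4]Cl`, which bears C4, and partner B is `Fc1ccc([SiH3:9])cc1`, which bears H9 and Si9. The calculation places the HOMO of partner A at -7.6 eV at B3LYP-D3(BJ)/def2-SVP and the LUMO of partner A at -3.0 eV at B3LYP-D3(BJ)/def2-SVP. For partner B it has the HOMO of partner B at -7.0 eV at B3LYP-D3(BJ)/def2-SVP and the LUMO of partner B at -0.8 eV at B3LYP-D3(BJ)/def2-SVP. Two pairings of a filled with an empty orbital are open across the two molecules. Which of them lies closer in energy? The gap from the HOMO of partner A to the LUMO of partner B at B3LYP-D3(BJ)/def2-SVP, 6.9 eV, is larger than the gap from the HOMO of partner B to the LUMO of partner A at B3LYP-D3(BJ)/def2-SVP, 4.0 eV.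

The step drawn here, read from left to right, is an insertion of a singlet carbene into the Si-H bond of a hydrosilane.

Now the structures. C4 carries fluorine and chlorine, and it has no hydrogen yet. Si9 carries a benzene ring with fluorine para to silicon, and two hydrogens that stay on it. Two bonds form, C4-Si9 and C4-H9, and Si9-H9 breaks. Does the path stop at an intermediate between these changes? The path has a single stage.

How long are the three bonds at the saddle point? The optimised structure has 2.19 Å for C4-Si9 and 1.83 Å for C4-H9 and 1.56 Å for Si9-H9 at the transition state. The breaking bond started from an Si9-H9 distance of 1.49 Å at the reactant end of the path, and the two new bonds finish at a C4-Si9 distance of 1.92 Å at the product end of the path and a C4-H9 distance of 1.10 Å.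

How far has each bond come? By bond order is meant the Wiberg bond order in the IAO basis, by charge the IAO charge, at B3LYP-D3(BJ)/def2-SVP. C4-Si9 stands at 48% of its change in bond order at the transition state, C4-H9 stands at 31% of its change in bond order, and Si9-H9 stands at 35% of its change in bond order. Which of the two new bonds has come further? At the transition state, C4-H9 is less advanced than C4-Si9. And the two bonds at H9? At the transition state, Si9-H9 and C4-H9 are about equally far along. Where between the two ends of the path does this point lie? On average the three forming and breaking bonds stand at 38% of their change in bond order at the transition state, and this is an early transition state.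

Which partner gives electrons? Partner B has given up 0.10 e of charge at the transition state, and partner A has taken up 0.10 e of charge at the transition state.

Unless something else is named, an energy here is an electronic energy at ωB97M-V/def2-TZVP on geometries from B3LYP-D3(BJ)/def2-SVP in the gas phase and a barrier is counted from the separated molecules. What does it cost to bend each partner into its shape for the saddle point? The electronic distortion energy of partner A at B3LYP-D3(BJ)/def2-SVP in the gas phase, 0.3 kcal/mol, is smaller than that of partner B, 6.0 kcal/mol. Against that stands an electronic interaction energy of -5.1 kcal/mol between the two distorted partners at the transition state at B3LYP-D3(BJ)/def2-SVP in the gas phase.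

How high is the climb? The step has a barrier of 3.7 kcal/mol above the separated molecules, in electronic energy at ωB97M-V/def2-TZVP//B3LYP-D3(BJ)/def2-SVP in the gas phase.

And where does it end? The step closes with a reaction energy of -69.2 kcal/mol between the separate, relaxed molecules of the two sides, in electronic energy at ωB97M-V/def2-TZVP//B3LYP-D3(BJ)/def2-SVP in the gas phase.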